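The groups on the reacting atoms can be read directly from `[CH:4]#[N+:8][NH-:2].C[C:7]#[C:5]c1ccco1>>C[c:7]1[cH:4][n:8][nH:2][c:5]1-c1ccco1`. In `[CH:4]#[N+:8][NH-:2]`, the chain runs C4, N8, N2, with a formal positive charge on N8 and a formal negative charge on N2. Each terminal atom, C4 and N2, bears a single hydrogen and no larger group. In `C[C:7]#[C:5]c1ccco1`, the triple bond C7-C5 has a methyl group on C7 and a furan ring on C5. Two bonds form, C4-C7 and N2-C5. The chain and the alkyne carbons thereby close into the ring of `C[c:7]1[cH:4][n:8][nH:2][c:5]1-c1ccco1`, where N8 and N2 stay joined, the methyl group remains on C7, and the furan ring remains on C5. This product carries no formal charges.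

As drawn, from left to right, this step is a 1,3-dipolar cycloaddition of a nitrile imine to an alkyne.

From these structures, one would expect the bare termini of the nitrile imine to make it intrinsically reactive. The forecaster expected the methyl group and the furan ring to raise the barrier only slightly above that of the unsubstituted pair. The forecaster reasoned that trading two pi bonds for two sigma bonds and gaining an aromatic ring should make the step strongly downhill. It also expected the two substituents to shift that energy only slightly.

Numbers can now be set against these structures. Unless something else is named, an energy here is an electronic energy at ωB97M-V/def2-TZVP on geometries from B3LYP-D3(BJ)/def2-SVP in the gas phase and a barrier is counted from the separated molecules. The calculation assigns the saddle point a 10.6 kcal/mol barrier above the separated molecules, in electronic energy at ωB97M-V/def2-TZVP//B3LYP-D3(BJ)/def2-SVP in the gas phase. Concerning the height of that saddle point, the blind forecast of 12.0 kcal/mol for the barrier in electronic energy above the separated molecules at ωB97M-V/def2-TZVP//B3LYP-D3(BJ)/def2-SVP in the gas phase lies 1.4 kcal/mol over the calculated value and counts as a hit.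

How far does this figure depend on the level applied to the structures? One set of structures, the saddle point and the minima on both sides as optimised at B3LYP-D3(BJ)/def2-SVP, gives a barrier in electronic energy above the separated molecules in the gas phase of 7.5 kcal/mol at B3LYP-D3(BJ)/def2-SVP, 12.0 kcal/mol at B3LYP/6-31G(d), 10.0 kcal/mol at M06-2X/6-311+G(d,p), 8.5 kcal/mol at M06-2X/6-31G(d) and 10.6 kcal/mol at ωB97M-V/def2-TZVP. Taking the geometry's own level as the reference, in electronic energy in the gas phase, the change from B3LYP-D3(BJ)/def2-SVP to B3LYP/6-31G(d)//B3LYP-D3(BJ)/def2-SVP raises the barrier, counted from the separated molecules, by 4.5 kcal/mol. For the second comparison, in electronic energy in the gas phase, the change from B3LYP-D3(BJ)/def2-SVP to M06-2X/6-311+G(d,p)//B3LYP-D3(BJ)/def2-SVP raises the barrier, counted from the separated molecules, by 2.5 kcal/mol.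

What remains is where the step leads. The step has a -105.0 kcal/mol reaction energy between the minima at the two ends of the path, in electronic energy at ωB97M-V/def2-TZVP//B3LYP-D3(BJ)/def2-SVP in the gas phase. The calculation also reports a -100.8 kcal/mol reaction energy between the minima at the two ends of the path, in electronic energy at B3LYP-D3(BJ)/def2-SVP in the gas phase. It further yields a -110.0 kcal/mol reaction energy between the separate, relaxed molecules of the two sides, in electronic energy at ωB97M-V/def2-TZVP//B3LYP-D3(BJ)/def2-SVP in the gas phase. The blind forecast of -78.0 kcal/mol for the reaction energy in electronic energy between the separate, relaxed molecules of the two sides at ωB97M-V/def2-TZVP//B3LYP-D3(BJ)/def2-SVP in the gas phase lies 32.0 kcal/mol over the calculated value.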